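What has to happen to the bonds when `COC(OC)[C@H:1]1[O:2][O:8][O:6][CH2:3]1>>[O:6]=[CH2:3].COC(OC)/[CH:1]=[O+:2]\[O-:8]` runs from left to right?

The step drawn here, read from left to right, is a cycloreversion of a primary ozonide to a carbonyl oxide and a carbonyl compound.

Two bonds have to break, C1-C3 and O8-O6, and the right side holds no link between atoms that were unlinked on the left. Both of these bonds lie in the ring of the reactant, `COC(OC)[C@H:1]1[O:2][O:8][O:6][CH2:3]1`. Walk round that ring atom by atom: C1, O2, O8, O6, C3, and back to C1. It has five members, two carbons and three oxygens, and the three oxygens stand in an unbroken chain with O8 in the middle. The two carbons are bonded directly to each other through C1-C3. O2 is the oxygen on C1, and O6 is the oxygen on C3.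

Now look at what sits on the two carbons. C3 is a methylene carbon: beyond the ring it bears two hydrogens. C1 bears one hydrogen and a dimethoxymethyl group, which is a carbon with one hydrogen and two methoxy groups, and the drawing gives C1 a defined configuration. The oxygens of the ring carry nothing beyond their ring bonds.

Cutting C1-C3 and O8-O6 divides the ring into two fragments, and each of them is a molecule of the right-hand side. One holds C3 and O6, the other C1, O2 and O8. In the first, O6-C3 rises to a double bond, giving formaldehyde, `C=O`. In the second, C1-O2 rises to a double bond, giving the carbonyl oxide, `COC(/[CH:1]=[O+:2]\[O-:8])OC`. There O2 bears the formal positive charge and O8, now a terminal oxygen, bears the formal negative charge.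

Both barriers count from the reactant at its lowest located minimum, at B3LYP-D3(BJ)/def2-SVP, with geometries and harmonic frequencies of that level, as an ideal gas at 298.15 K and 1 atm; in this class one molecule passes through the saddle point. Added here are the changes in zero-point energy and thermal enthalpy and the entropy term, which is minus the temperature times the change in entropy. A correction of -2.0 kcal/mol leads from 19.7 kcal/mol in electronic energy to 17.7 kcal/mol in free energy. By itself the entropy term is -0.1 kcal/mol: on one molecule's way to the saddle point, translation and nearly all rotation stay as they were. In the 32 reactions counted for this class the median correction is -2.1 kcal/mol, four in five from -2.5 kcal/mol to -1.6 kcal/mol; here it lies inside that range. For a further reaction of the class: its electronic barrier less 2.1 kcal/mol, margin 0.5 kcal/mol: enough in at least four of five counted reactions. Here: 19.7 kcal/mol less 2.1 kcal/mol leaves 17.6 kcal/mol, against 17.7 kcal/mol computed: 0.1 kcal/mol apart, inside the margin.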